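Let us begin with what the forecaster had in front of it: the structures on this board, the bonds that change, and the question. It had no number of the calculation, neither an energy nor a length. Here is the step: `c1(CSCCN[c:6]2ncc[c:2]([O:7][CH2:5][CH:4]=[CH2:1])[cH:10]2)c([nH]cn1)C>>Cc1c(CSCCN[C:6]2[C@@H:10]([C:2](=[O:7])C=CN=2)[CH2:1][CH:4]=[CH2:5])nc[nH]1`. In kind, the step is a Claisen rearrangement of an allyl aryl ether.

We read the drawing together. The reactant has a six-membered ring with one nitrogen in it. That ring carries O7 on C2, and O7 carries the allyl group through C5. C10 is the ring carbon between C2 and C6, and C6 bears the amino nitrogen of the side chain. C1 is the terminal alkene carbon. In the product C1-C10 forms and C5-O7 breaks, and C10 bears the allyl group and one hydrogen. O7-C2 turns into a double bond, which gives a carbonyl group. C4-C5 turns into a double bond, and C1-C4 drops to a single bond. C2-C10 and C6-C10 each drop to a single bond.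

The forecaster reasoned that the loss of the aromatic ring should set the scale of the barrier. The ring nitrogen should make the ring somewhat less nucleophilic. The forecaster thought that the amino group on C6 would push electron density onto C10 and help the attack there. It reasoned that the conjugated amidine unit in the product should give some compensation. The side chain was thought to be remote, with weak effects that should largely cancel. The forecaster concluded that the barrier would lie close to that of the parent aryl ether.

For the transition state the forecaster pictured a dissociative structure. It reasoned that breaking of C5-O7 should outrun formation of C1-C10. It expected C5-O7 to be strongly stretched. It expected C1-C10 to stay long because the ring should resist disruption until late.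

Now we turn to the calculation. The neural network potential OrbMol v2 provided the energies and geometries. For every energy that comes, the zero is the reactant-side minimum, in gas-phase electronic energy, if nothing else is said.

How high is the step, then? The climb comes out as a 37.5 kcal/mol barrier. The blind guess of 36.0 kcal/mol for the barrier proved 1.5 kcal/mol too low. Next on the board we write a reaction energy that comes to 3.5 kcal/mol from the first minimum to the last. The path started from one starting conformer.

We take the carbon-oxygen bond next. The reactant has C5-O7 measuring 1.43 Å at the reactant end, and the saddle point has C5-O7 measuring 1.99 Å at the transition state. The guess of 2.10 Å for C5-O7 lay 0.11 Å too long.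

Bond orders are Wiberg's, by GFN2-xTB. At the saddle point we write a bond order of 0.38 for C5-O7 in the transition structure beside a bond order of 0.34 for C1-C10. In the ring we read a bond order of 1.24 for C2-C10, a bond order of 1.17 for C6-C10 and a bond order of 1.38 for O7-C2. The allyl unit has a bond order of 1.43 for C4-C5 and a bond order of 1.49 for C1-C4.

That leaves the new bond. The product carries C1-C10 measuring 1.56 Å at the product end of the path, and the saddle point carries a C1-C10 length of 2.18 Å in the transition structure. The guess of 2.30 Å for C1-C10 was 0.12 Å too long. The potential mimics ωB97M-V with def2-TZVPD. A fit to DFT on like steps lowered the energy of the saddle point by three tenths of a kcal/mol.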